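Start with `C[C:8]#[N+:4][O-:7].CC[C:3]#[C:1]C(=O)OC>>CC[c:3]1[o:7][n:4][c:8](C)[c:1]1C(=O)OC` and read off what sits at the reacting atoms. The step drawn here, read from left to right, is a 1,3-dipolar cycloaddition of a nitrile oxide to an alkyne. What do you see on the nitrile oxide, `C[C:8]#[N+:4][O-:7]`? A methyl group on C8, and that is its one substituent. C8 is triple-bonded to N4, N4 carries the formal plus charge, and O7, bonded to N4, carries the formal minus charge. And on the alkyne, `CC[C:3]#[C:1]C(=O)OC`? C3 and C1 are joined by the triple bond, and neither carbon bears a hydrogen. C3 carries an ethyl group. C1 carries a methyl ester group, attached through its carbonyl carbon. The two ends of the alkyne therefore differ, and you have to read from the labels which end meets which atom of the nitrile oxide.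

So which bonds change? Two bonds form: C8-C1 is a new bond, joining the methyl-bearing carbon to the ester-bearing carbon, and O7-C3 is a new bond, joining the oxygen to the ethyl-bearing carbon. O7 stays bonded to N4. In the product, neither C8-N4 nor C1-C3 is a triple bond. Does anything leave? No: every atom of both reactants is still there.

What is new in `CC[c:3]1[o:7][n:4][c:8](C)[c:1]1C(=O)OC`? A ring of five atoms, closed by those two new bonds, with ethyl on C3, the ester group on C1 and methyl on C8. The formal charges on N4 and O7 are gone.

On geometries from B3LYP-D3(BJ)/def2-SVP throughout: electronic energies in the gas phase, with barriers from the separated molecules. +3.0 kcal/mol: by so much this step's barrier moves from B3LYP-D3(BJ)/def2-SVP, 7.4 kcal/mol, to B3LYP-D3(BJ)/def2-TZVP, 10.4 kcal/mol. In its class, 111 steps computed alike, the same change comes to +2.8 kcal/mol in the median and to between +2.2 kcal/mol and +3.8 kcal/mol in eight of ten: this step lies inside that span. Add the class's median to a barrier at B3LYP-D3(BJ)/def2-SVP: in eight of ten or more of these steps the sum lay within 1.0 kcal/mol of the barrier at B3LYP-D3(BJ)/def2-TZVP; on a next step of the class allow for as much. For this step the sum is 10.2 kcal/mol and the barrier at B3LYP-D3(BJ)/def2-TZVP 10.4 kcal/mol: 0.2 kcal/mol apart, within the allowance; taken as it is, the barrier at B3LYP-D3(BJ)/def2-SVP misses that at B3LYP-D3(BJ)/def2-TZVP by 3.0 kcal/mol; this step is itself among the 111 steps counted.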